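`CC(=O)OC[N+:1]([BH-:5](C)C)=[CH2:2]>>CC(=O)OC[N:1]([B:5](C)C)[CH3:2]` and `C[BH-:5](C)[N+:1](Cc1ccccc1)=[CH2:2]>>C[B:5](C)[N:1](Cc1ccccc1)[CH3:2]`.

The two reactions shown share their class: either one, taken from left to right as drawn, is a hydride shift from boron to carbon in the Lewis adduct of a borane and an imine.

Both the acetoxymethyl member and the benzyl member start from the same core on the left-hand side: a boron, B5, carrying two methyl groups and a hydrogen, H5, is bonded to a nitrogen, N1, and that nitrogen is doubly bonded to a methylene carbon, C2. As drawn, N1 bears the plus charge and B5 the minus charge. Follow the hydrogen. On the right-hand side the former H5 sits on C2, which has become a methyl group on N1, and neither N1 nor B5 bears a formal charge. H5-C2 is the new bond. B5-H5 is lost, and B5 ends up with three bonds in place of four. C2-N1 drops to a single bond. The one group that is changed is the remaining substituent on N1. In the acetoxymethyl member it is a methylene carbon carrying the oxygen of an ester group; in the benzyl member it is a methylene carbon carrying a phenyl ring. On both sides of each reaction, that methylene carbon is attached directly to N1, next to an atom whose bonds change, and the ester group and the phenyl ring lie further off.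

Reaction energies are ranked with their signs, the more negative being the lower, and not ranked at 1.0 kcal/mol or less apart; a reaction energy is, for both members, the difference between the reactant and the product, each at its lowest located minimum, left-hand side subtracted from right-hand side; neither the kind of energy nor the medium changes: each number is an electronic reaction energy in the gas phase; the same structures, those optimised at B3LYP-D3(BJ)/def2-SVP, are used at both levels.

The acetoxymethyl member's reaction energy at M06-2X/def2-TZVP amounts to -39.4 kcal/mol, the benzyl member's to -36.1 kcal/mol: the acetoxymethyl member is lower in reaction energy by 3.3 kcal/mol.

At ωB97M-V/def2-TZVP the reaction energy of the acetoxymethyl member is -39.5 kcal/mol and that of the benzyl member -36.0 kcal/mol; the two differ by 3.5 kcal/mol, with the acetoxymethyl member the lower.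

On paper, the benzyl member's reaction forwards and the acetoxymethyl member's backwards add up to an exchange, whose energy is the benzyl member's reaction energy less the acetoxymethyl member's.

On going from M06-2X/def2-TZVP to ωB97M-V/def2-TZVP the reaction energy of the acetoxymethyl member shifts by -0.1 kcal/mol, the one of the benzyl member by +0.1 kcal/mol; the difference reads +3.3 kcal/mol at M06-2X/def2-TZVP and +3.5 kcal/mol at ωB97M-V/def2-TZVP and so changes by 0.2 kcal/mol.

For 130 counted pairs from 95 reactions of the class, the median shift of a reaction energy is 0.6 kcal/mol in size, the median change of a difference 0.2 kcal/mol; eight in ten differences change by 0.4 kcal/mol or less; ranking is possible at M06-2X/def2-TZVP for 90 pairs: at ωB97M-V/def2-TZVP the ranking comes out the same in 83, opposite in none, too close to call in 7; the pairs counted for the class include this pair.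

If a pair is a new one of this class, the difference at ωB97M-V/def2-TZVP can be put equal to the one at M06-2X/def2-TZVP, a rule that is off by 0.4 kcal/mol or less eight times out of ten; in 83 of the 90 ranked pairs the lower member stays the same; a difference changes by 0.2 kcal/mol in the median, a reaction energy on its own shifts by 0.6 kcal/mol: at least twice as much; the accuracy of either level is not what these counts test.

The rule, applied to this pair, misses by 0.2 kcal/mol, within the 0.4 kcal/mol allowed; the ranking is the same both times: the acetoxymethyl member lies lower at M06-2X/def2-TZVP and at ωB97M-V/def2-TZVP.

How often such an estimate holds was counted on some computed cases of the class; for further cases it may hold less often.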